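Groups at the reacting atoms, straight from the drawing: `CC(=O)N(C)[C:5]1=[CH:3][C@H:9]2O[C@@H:6]1[CH:2]=[CH:4]2>>CC(=O)N(C)[C:5]#[CH:3].o1[cH:9][cH:4][cH:2][cH:6]1`. As drawn, from left to right, this step is a retro-Diels-Alder loss of an alkyne from a 7-oxanorbornadiene to a furan.

Reactant first. It is bicyclic: C5 and C3 share one ring double bond, C2 and C4 share the other, and C9 and C6 are the bridgeheads, each with one hydrogen and the bridging oxygen. C5 carries the amide nitrogen, which also bears a methyl group and an acetyl group; C3 carries one hydrogen. C9 is bonded to C3 and C4, and C6 is bonded to C5 and C2. The product side has two separate molecules. One is the alkyne, with the amide nitrogen on C5 and a hydrogen on C3. The other is furan, a five-membered ring with one oxygen. Its ring runs from the oxygen through C9, C4, C2 and C6 and back. Two bonds break: C9-C3 and C6-C5. New bonds between atoms that were apart in the reactant: none. C5-C3 is a triple bond in the alkyne. C9-C4 rises to a double bond, and so does C2-C6, while C4-C2 drops to a single bond.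

By reaction energy is meant the difference between the separate, relaxed molecules of the two sides; the energies are electronic, in the gas phase; only the level of the energy changes: the geometries are those of B3LYP-D3(BJ)/def2-SVP. This step's reaction energy is 6.9 kcal/mol at B3LYP/def2-SVP and 14.5 kcal/mol at B3LYP-D3(BJ)/def2-SVP: a shift of +7.6 kcal/mol. Among the 242 steps counted for this class, the shift has its median at +7.0 kcal/mol; +5.5 kcal/mol to +10.2 kcal/mol holds eight of ten; this step, one of those counted, lies inside that span. Given a further step of the class, its reaction energy at B3LYP/def2-SVP plus 7.0 kcal/mol stands for the one at B3LYP-D3(BJ)/def2-SVP, allowing 3.2 kcal/mol, as far as that span reaches from the median; what the margin covers is the shift's spread among the counted steps, not the error of either level. On this step: 6.9 kcal/mol plus 7.0 kcal/mol gives 13.9 kcal/mol; the calculation at B3LYP-D3(BJ)/def2-SVP has 14.5 kcal/mol; the difference, 0.6 kcal/mol, is inside the margin.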